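What path does `Fc1c(F)c(F)c([CH:4]2[CH:2]=[CH:11][CH2:3][CH:1]=[CH:9]2)c(F)c1F` take to `Fc1c(F)c(F)c(-c2ccccc2)c(F)c1F` and `[H][H]`, how high is its barrier, and what does its transition state look like?

The forecaster thought that H4 on C4 and H3 on C3 would leave the ring as one hydrogen molecule in a single movement, while the two double bonds would join into an arene ring. It reasoned that no intermediate would appear on the way.

The central ring of the reactant has six atoms. C4 bears the pentafluorophenyl group and H4, C3 bears H3, and the double bonds are C2-C11 and C1-C9. To reach the products, H4-C4 and C3-H3 break and H4-H3 forms.

The forecaster reasoned that the barrier would come from two carbon-hydrogen bonds that would have to be largely broken before the H4-H3 bond and the new ring could repay the cost. It thought the pentafluorophenyl group would bring the barrier under that of the parent hydrocarbon. The forecaster argued that conjugation into this electron-poor aryl ring would ease the partial radical or negative character at C4 as H4 departed. It expected H4-C4 to be somewhat more extended at the transition state than C3-H3. The forecaster pictured a ring that would be partly turned into an arene at the saddle point, with both hydrogens gone from their carbons to a comparable extent. The forecaster concluded that the transition state would be central.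

The step drawn here, read from left to right, is a loss of dihydrogen from a cyclohexa-1,4-diene to an arene.

The path runs in one stage, and the saddle point on it has a single imaginary frequency of 1504i cm-1.

Turning to the energy of the step, energies are given in electronic energy at ωB97M-V/def2-TZVP//B3LYP-D3(BJ)/def2-SVP in the gas phase, unless something else is named, and a barrier is counted from the minimum at the reactant end of the path. Across the whole step the calculation gives a reaction energy of -1.6 kcal/mol in electronic energy between the minima at the two ends of the path at ωB97M-V/def2-TZVP//B3LYP-D3(BJ)/def2-SVP in the gas phase. For the climb itself it gives a 49.8 kcal/mol barrier in electronic energy above the minimum at the reactant end of the path at ωB97M-V/def2-TZVP//B3LYP-D3(BJ)/def2-SVP in the gas phase. The blind forecast of 43.0 kcal/mol for the barrier in electronic energy above the minimum at the reactant end of the path at ωB97M-V/def2-TZVP//B3LYP-D3(BJ)/def2-SVP in the gas phase lies 6.8 kcal/mol under the calculated value.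

Next come the two bonds to the departing hydrogens. The optimised structures have H4-C4 measuring 1.10 Å at the reactant end of the path and H4-C4 measuring 1.50 Å at the transition state. The forecast of 1.50 Å for H4-C4 is exactly the calculated value and counts as a hit. The partner bond on the opposite side of the ring goes from C3-H3 measuring 1.11 Å at the reactant end of the path to C3-H3 measuring 1.47 Å at the transition state. The forecast of 1.44 Å for C3-H3 is 0.03 Å shorter than the calculated value and counts as a hit. The contact between the two hydrogens shows H4-H3 measuring 1.04 Å, against H4-H3 measuring 0.76 Å at the product end of the path.

How far have the bonds come at the saddle point? Here charges are IAO charges and bond orders are Wiberg bond orders in the IAO basis, at B3LYP-D3(BJ)/def2-SVP. The computed structure has an H4-C4 bond order of 0.46 at the transition state, a C3-H3 bond order of 0.48 and an H4-H3 bond order of 0.41. Around the ring, the bonds at C4 show a C4-C2 bond order of 1.16 and a C4-C9 bond order of 1.15. The bonds at C3 show a C11-C3 bond order of 1.18 and a C3-C1 bond order of 1.18. The two drawn double bonds show a C2-C11 bond order of 1.72 and a C1-C9 bond order of 1.72.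

Expressed as progress, H4-C4 has covered 50% of the way to its product bond order, and C3-H3 has covered 49% of the way to its product bond order. For the new bond, H4-H3 has covered 41% of the way to its product bond order. The three forming and breaking bonds have made 47% of their change in bond order on average, with a synchronicity of 0.94 at the transition state.

The motion across the saddle point divides as follows: H4-H3 makes up 47% of the stretching of the three forming and breaking bonds in the imaginary mode, while H4-C4 makes up 26% of the stretching of the three forming and breaking bonds in the imaginary mode and C3-H3 makes up 27% of the stretching of the three forming and breaking bonds in the imaginary mode. H4-C4 and C3-H3 are about equally far along at the transition state, and along the path H4-C4 and C3-H3 change together.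

The blind forecast that the transition state would be central holds: the saddle point is central.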